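Which bonds have to be made and broken in `CC(C)(C)[CH2:1][CH2:2][N+:6](C)(C)[O-:8]>>CC(C)(C)[CH:1]=[CH2:2].C[N:6](C)[OH:8]`? As drawn, from left to right, this step is a Cope elimination. Take them by their labels: H1 passes from C1 to O8, with H1-O8 the new bond and H1-C1 lost. C2-N6 breaks as well, and C1-C2 rises to a double bond. What do you have on the left? One molecule, an amine oxide, with a two-carbon chain running from its nitrogen to a tert-butyl group. N6 is bonded to two methyl groups, to C2 and to O8, and it bears a formal positive charge. O8 is bonded to N6 alone and bears a formal negative charge. What sits at the two carbons of the chain? C2 has two hydrogens besides N6, and C1 has the tert-butyl group and two hydrogens, one of them H1. And on the right? Two separate molecules, neither with a formal charge. One is `[CH2:2]=[CH:1]C(C)(C)C`, an alkene with C2 as its methylene end and the tert-butyl group on C1, which has one hydrogen. The other is `C[N:6](C)[OH:8]`, a hydroxylamine in which N6 is bonded to two methyl groups and O8, and O8 bears the former H1.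

Each reaction energy is taken between the separate, relaxed molecules of the two sides; one set of geometries, optimised at B3LYP-D3(BJ)/def2-SVP, serves both levels; the comparison is of electronic energies in the gas phase. The reaction energy of this step is -0.6 kcal/mol at B3LYP/def2-SVP, 6.2 kcal/mol at B3LYP-D3(BJ)/def2-SVP; that is a shift of +6.8 kcal/mol; so the reaction energy changes sign with the level. Over 61 counted steps of this class, the shift has its median at +8.2 kcal/mol; +6.5 kcal/mol to +10.3 kcal/mol holds eight of ten; among those counted, this step lies inside that span. Given a further step of the class, add 8.2 kcal/mol to its reaction energy at B3LYP/def2-SVP to estimate the one at B3LYP-D3(BJ)/def2-SVP, with a margin of 2.1 kcal/mol (how far the span above reaches from its median); that margin is on the change of level alone. Applied to this step, the rule turns -0.6 kcal/mol into 7.6 kcal/mol (plus 8.2 kcal/mol); the calculation at B3LYP-D3(BJ)/def2-SVP has 6.2 kcal/mol, 1.4 kcal/mol away, inside the margin.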